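Look first at what sits on the reacting atoms. In the ylide `C/[N+:8]([CH2-:7])=[CH:3]/C#N` the carbon C3 carries a cyano group, C7 is a bare methylene end with the formal negative charge, and N8 between them bears a methyl group and the formal positive charge. In the alkene `C[Se][CH:5]=[CH2:9]` the methylselanyl group stands on C5, while C9 is the unsubstituted end. Which bonds must be made? C3-C9 forms and C7-C5 forms, and the product `C[Se][C@@H]1C[C@H](C#N)N(C)C1` is a five-membered ring. The transition state has the exo shape.

How high would you put the barrier from the drawings alone? The forecaster reasoned that the cyano group keeps the empty orbital of the ylide low and that the selenium lone pair raises the filled orbital of the alkene. It thought the two should therefore be good partners, and it expected a barrier at the low end for additions of this sort. For the reaction energy, the forecaster argued that sigma bonds replace pi bonds, that the new ring should cost next to nothing, and that the ylide would give up its charge separation. It assumed that the two substituents would help both sides alike, and it expected a strongly negative value.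

Now you need a convention: the level is ωB97M-V/def2-TZVP//B3LYP-D3(BJ)/def2-SVP in the gas phase and the energies are given in electronic energy, unless something else is named; a barrier is counted from the separated molecules. For this saddle point the calculation finds a 3.1 kcal/mol barrier in electronic energy above the separated molecules at ωB97M-V/def2-TZVP//B3LYP-D3(BJ)/def2-SVP in the gas phase. On the height of the step, the blind forecast of 8.0 kcal/mol for the barrier in electronic energy above the separated molecules at ωB97M-V/def2-TZVP//B3LYP-D3(BJ)/def2-SVP in the gas phase came out 4.9 kcal/mol too high. The blind forecast of -45.0 kcal/mol for the reaction energy in electronic energy between the separate, relaxed molecules of the two sides at ωB97M-V/def2-TZVP//B3LYP-D3(BJ)/def2-SVP in the gas phase came out 17.7 kcal/mol too high.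

What happens when you change the kind of energy? With the vibrational ground level included you get a 5.0 kcal/mol barrier in electronic energy with zero-point energy above the separated molecules at ωB97M-V/def2-TZVP//B3LYP-D3(BJ)/def2-SVP in the gas phase. The next kind is a 4.1 kcal/mol barrier in enthalpy above the separated molecules at ωB97M-V/def2-TZVP//B3LYP-D3(BJ)/def2-SVP in the gas phase. Then comes an 18.8 kcal/mol barrier in free energy (harmonic, 1 atm) above the separated molecules at ωB97M-V/def2-TZVP//B3LYP-D3(BJ)/def2-SVP in the gas phase. The treatment after Grimme places the entropy of each vibration between that of a harmonic oscillator and that of a free rotor, closer to the rotor the softer the vibration, while zero-point energy and enthalpy stay harmonic. With it the same saddle point has an 18.8 kcal/mol barrier in free energy (low modes after Grimme, 1 atm) above the separated molecules at ωB97M-V/def2-TZVP//B3LYP-D3(BJ)/def2-SVP in the gas phase. Changing the standard state as well leaves you with a 17.0 kcal/mol barrier in free energy (low modes after Grimme, 1 M) above the separated molecules at ωB97M-V/def2-TZVP//B3LYP-D3(BJ)/def2-SVP in the gas phase.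

And what do other levels say on the same geometries? Side by side, the barrier in electronic energy above the separated molecules in the gas phase, always with the saddle point and the minima on both sides as optimised at B3LYP-D3(BJ)/def2-SVP, comes to -0.5 kcal/mol at B3LYP-D3(BJ)/def2-SVP, 3.6 kcal/mol at M06-2X/def2-TZVP, 1.1 kcal/mol at PBE0-D3(BJ)/def2-TZVP, 5.1 kcal/mol at ωB97X-D/def2-TZVP and 3.1 kcal/mol at ωB97M-V/def2-TZVP.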